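`Clc1ccc(/[CH:4]=[S+:7]/[O-:9])cc1.C[C:2]#[C:5]Br`

The ring in which the bonds change has five atoms, C4, S7, O9, C2 and C5, and these come from two molecules: `Clc1ccc(/[CH:4]=[S+:7]/[O-:9])cc1.C[C:2]#[C:5]Br>>C[C:2]1=[C:5](Br)[C@@H:4](c2ccc(Cl)cc2)[S:7][O:9]1`. Three of the five belong to `Clc1ccc(/[CH:4]=[S+:7]/[O-:9])cc1`. There C4 carries one hydrogen and a para-chlorophenyl group and is doubly bonded to S7; S7 has a formal positive charge and is singly bonded to O9, which has a formal negative charge. As drawn, the aryl group stands trans to O9 across the double bond, and the hydrogen on C4 stands cis to it. The remaining two ring atoms belong to `C[C:2]#[C:5]Br`, bromopropyne, whose triple bond joins C2, which bears the methyl group, to C5, which bears the bromine.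

The alkyne carbons bridge the two ends of the three-atom chain. In one step, C4-C5 forms at the carbon end of the chain and O9-C2 forms at the oxygen end. C4-S7 drops to a single bond, and C5-C2 drops to a double bond. O9-S7 is drawn as a single bond on both sides of the arrow, and the formal charges on S7 and O9 are absent from the product. No atom is lost.

The product is `C[C:2]1=[C:5](Br)[C@@H:4](c2ccc(Cl)cc2)[S:7][O:9]1`, a five-membered ring in which sulfur and oxygen are neighbours. Going round the ring, the order is O9, S7, C4, C5, C2. The methyl group remains on C2 and the bromine remains on C5, the two carbons of the ring double bond. C4 is now a saturated stereocentre that keeps its hydrogen and its para-chlorophenyl group, and it stands between S7 and the bromine-bearing carbon. S7 carries no substituent outside the ring.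

For this reaction's class there is a card, counted over 39 reactions that we computed ourselves; as drawn, each is a 1,3-dipolar cycloaddition of a sulfine (a thiocarbonyl oxide) to an alkyne, and each has a path that joins its two ends; all of them pair a thiocarbonyl S-oxide with a disubstituted alkyne, and vary in the group trans to the oxygen on the thiocarbonyl S-oxide's hydrogen-bearing carbon and in the group on the triple bond across from the methyl group; this reaction, of which the same holds, is not among them. A barrier counts from the separated molecules; all energies are electronic, at ωB97M-V/def2-TZVP//B3LYP-D3(BJ)/def2-SVP in the gas phase. The card's median barrier, 21.2 kcal/mol, serves as the estimate for this reaction; eight of ten of the card's barriers lie between 17.9 kcal/mol and 24.1 kcal/mol. As an estimate for a member left out, the median of the others has a mean absolute error of 2.0 kcal/mol; for 49% of the members it lies within two kcal/mol. For this reaction the calculation gives a barrier of 17.8 kcal/mol. This barrier lies at the lower edge of the span in which eight of ten of the card's barriers lie. The estimate missed by 3.4 kcal/mol, too high; that is larger than the card's mean error of 2.0 kcal/mol. At the saddle point, C4-C5 measures 2.16 Å to 2.31 Å in eight of ten of the card's reactions; the estimate, their median, is 2.28 Å, the calculated length 2.27 Å, 0.01 Å apart; O9-C2 measures 2.09 Å to 2.28 Å in eight of ten of the card's reactions; the estimate, their median, is 2.20 Å, the calculated length 2.19 Å, 0.01 Å apart. Which of the two forming bonds is the longer, the estimate has right: C4-C5. By how far its bonds have changed, this is an early transition state.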